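The reactant is an open chain: a butenyl group with a methyl end, joined through a methylene carbon to an ether oxygen, which carries a vinyl group ending in a nitro group. The whole change is `C/[CH:5]=[CH:8]\[CH2:7][O:2]/[CH:4]=[CH:3]/[N+](=O)[O-]>>C[C@H:5]([CH:8]=[CH2:7])[C@@H:3]([N+](=O)[O-])[CH:4]=[O:2]`. One bond forms, C3-C5, and one breaks, O2-C7; the product holds an aldehyde group, a nitro-bearing carbon and a terminal vinyl group. At the transition state the reacting atoms make a ring of six atoms, a chair.

In the order reactant end of the path, transition state, product end, the bonds that change have these Wiberg orders (IAO basis, at B3LYP-D3(BJ)/def2-SVP): C3-C5 0.00, 0.23, 0.94; O2-C7 0.90, 0.35, 0.00; C4-O2 1.16, 1.48, 1.95; C7-C8 1.03, 1.43, 1.97; C3-C4 1.70, 1.40, 0.96; C8-C5 1.90, 1.50, 1.01.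

O2-C7 is the link between the ether oxygen and the allylic methylene carbon, and C3-C5 joins the carbon that bears the nitro group to the carbon that bears the methyl group. In the calculation, of the bonds that form or break, O2-C7, which breaks, has come furthest at the transition state, 62% of its change in bond order, and C3-C5, which forms, least, 25%.

The synchronicity at the transition state is 0.57: it is counted only over the bonds that form or break (C3-C5 and O2-C7), not over those that only change their order, and 1 would mean that all of them have gone through the same share of their change in bond order.

Again reactant end, transition state, product end of the path: the labelled atoms' IAO charges, at B3LYP-D3(BJ)/def2-SVP, in e: C3 -0.18, -0.17, -0.10; C4 0.12, 0.16, 0.25; O2 -0.29, -0.41, -0.35; C7 -0.04, -0.11, -0.28; C8 -0.18, -0.17, -0.13; C5 -0.10, -0.02, -0.08.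

O2 is the ether oxygen of the reactant and the carbonyl oxygen of the aldehyde group in the product; its neighbours are C4 of the nitrovinyl group and C7 of the methylene group. By the computed charges, the largest shift toward negative charge among the labelled atoms on the way to the transition state is O2's: 0.12 e.

The larger part of the shift in charge on the labelled atoms takes place after the transition state.

Added up over the changing bonds that end at one atom, the Wiberg orders at the reactant end of the path, at the transition state and at the product end come to: O2 (O2-C7 and C4-O2): 2.06, 1.83, 1.95, lowest at the transition state.

For the passage of the chain through the chair ring, with C3-C5 and O2-C7 as the two bonds at stake, the calculation finds a barrier of 31.2 kcal/mol in electronic energy above the reactant at its lowest located minimum at ωB97M-V/def2-TZVP//B3LYP-D3(BJ)/def2-SVP in the gas phase.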